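Look at the drawing before anything else. Here is the molecule with its reacting atoms labelled: `C[B:2](C)[C@H:7]1[CH:6]=[CH:4][CH:1]=[C:3]1CC#N`. The ring has five carbons and two double bonds. C7 is the one saturated ring carbon, and it carries a hydrogen and the dimethylboryl group, whose boron is B2. What stands next to C7? On one side you find C6, which bears only a hydrogen. On the other side you find C3, which bears the cyanomethyl group. Boron can move to either neighbour, and that is your fork.

Start with the shift onto the substituted carbon, drawn here as `C[B:2](C)[C@H:7]1[CH:6]=[CH:4][CH:1]=[C:3]1CC#N>>C[B:2](C)[C@@:3]1(CC#N)[CH:7]=[CH:6][CH:4]=[CH:1]1`. B2-C3 forms and B2-C7 breaks. Around the ring, C7-C6 rises to a double bond, C1-C4 rises to a double bond, C3-C1 drops to a single bond and C4-C6 drops to a single bond. Now take the shift away from the group, drawn as `C[B:2](C)[C@H:7]1[CH:6]=[CH:4][CH:1]=[C:3]1CC#N>>C[B:2](C)[C@@H:6]1[CH:7]=[C:3](CC#N)[CH:1]=[CH:4]1`. Here B2-C6 forms and B2-C7 breaks. C7-C3 rises to a double bond, C4-C1 rises to a double bond, C6-C4 drops to a single bond and C1-C3 drops to a single bond. So the same bond breaks on both paths, and only the new bond differs.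

What would you guess from the structures alone? The forecaster reasoned that the carbon receiving boron would donate into boron's empty orbital and that it should be electron rich. The forecaster reasoned that the cyanomethyl group would withdraw through its nitrile and that C3 would be a poorer donor than C6. The forecaster expected that boron on C3 would press its two methyls against the methylene of that group. The forecaster judged that the shift away from the group would have the lower barrier, and it guessed a size for the gap.

What follows is electronic energy at ωB97M-V/def2-TZVP on geometries from B3LYP-D3(BJ)/def2-SVP in the gas phase wherever nothing else is named, with each barrier counted from the reactant at its lowest located minimum. On the order of the two barriers, the blind forecast that the shift away from the group path would have the lower barrier holds: the barrier in electronic energy above the reactant at its lowest located minimum at ωB97M-V/def2-TZVP//B3LYP-D3(BJ)/def2-SVP in the gas phase on the shift onto the substituted carbon path, 7.4 kcal/mol, is higher than that on the shift away from the group path, 5.1 kcal/mol. The blind forecast of 2.5 kcal/mol for the gap by which the shift away from the group path would lie below the other, both barriers taken in electronic energy above the reactant at its lowest located minimum at ωB97M-V/def2-TZVP//B3LYP-D3(BJ)/def2-SVP in the gas phase, came out 0.2 kcal/mol too large, which counts as a hit.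

Between the two paths, the barrier in electronic energy above the reactant at its lowest located minimum at ωB97M-V/def2-TZVP//B3LYP-D3(BJ)/def2-SVP in the gas phase of the shift onto the substituted carbon path lies 2.3 kcal/mol above that of the shift away from the group path. The shift away from the group path is favoured over the shift onto the substituted carbon path, of the paths computed.

Now, what do the two transition states look like? A note for what comes next: by bond order is meant the Wiberg bond order in the IAO basis, by charge the IAO charge, at B3LYP-D3(BJ)/def2-SVP. Where does each path stand on its way from reactant to product? The transition state is central in both paths. And how does boron sit between its old carbon and its new one? Take one path at a time. B2-C7 at the transition state of the shift away from the group path, 1.82 Å, is longer than B2-C6, 1.78 Å. On the other path, B2-C3 at the transition state of the shift onto the substituted carbon path, 1.81 Å, and B2-C7, 1.80 Å, are about the same.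

What about the atoms that both paths share? The two paths are about the same in the B2-C7 distance, the charge on B2 and the charge on C7, all at the transition state. Now turn to the atom where the paths part, the carbon that receives boron. The two transition states carry a charge of -0.19 e on C6 at the transition state of the shift away from the group path and a charge of -0.04 e on C3 at the transition state of the shift onto the substituted carbon path.

And the two products? The reaction energy in electronic energy between the separate, relaxed molecules of the two sides at ωB97M-V/def2-TZVP//B3LYP-D3(BJ)/def2-SVP in the gas phase on the shift away from the group path, 1.6 kcal/mol, is lower than that on the shift onto the substituted carbon path, 2.8 kcal/mol.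

One last question: how do the barriers look on the geometry's own level? The barrier in electronic energy above the reactant at its lowest located minimum at B3LYP-D3(BJ)/def2-SVP in the gas phase on the shift away from the group path, 5.6 kcal/mol, is lower than that on the shift onto the substituted carbon path, 8.3 kcal/mol.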